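`C[C:6](=O)/[N:2]=[C:8]1/C(N)[CH2:4]1`

Student: If I quote a barrier for this rearrangement, how far does the number depend on the level named beside it?

Tutor: Start with the bonds. C4-C6 forms. C4-C8 breaks, and C6-N2 breaks as well. The whole step is `C[C:6](=O)/[N:2]=[C:8]1/C(N)[CH2:4]1>>C[C:6](=O)[CH2:4]C(N)[C:8]#[N:2]`.

Read the reactant `C[C:6](=O)/[N:2]=[C:8]1/C(N)[CH2:4]1` as drawn. C8 is a ring carbon of a three-membered ring, and it carries a double bond out to N2. N2 in turn holds the acetyl carbon C6. The methylene carbon C4 is bonded to C8 within that ring. In the product `C[C:6](=O)[CH2:4]C(N)[C:8]#[N:2]` the small ring is gone. C4 is now attached to the acetyl carbon C6, which makes a ketone, and C8-N2 is drawn as the triple bond of a cyano group. The acetyl group has left nitrogen and arrived on carbon, while C4 has let go of C8.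

At the saddle point the reacting atoms C4, C6, N2 and C8 form a ring of four atoms.

The saddle point and the minima on both sides of it were optimised at B3LYP-D3(BJ)/def2-SVP. Every other level is a single point on those geometries. Before any energy, the convention: barriers are counted from the minimum at the reactant end of the path; unless something else is named they are given in electronic energy, in the gas phase, at B3LYP-D3(BJ)/def2-SVP.

Two questions are open. What does going to each of the other levels do to the barrier? And how high is the barrier at each of them?

Take the shifts one level at a time, beginning with the level that keeps the basis set. For this saddle point, set against B3LYP-D3(BJ)/def2-SVP, B3LYP/def2-SVP//B3LYP-D3(BJ)/def2-SVP raises the barrier, counted from the minimum at the reactant end of the path, by 1.9 kcal/mol, both in electronic energy in the gas phase. Then comes the level whose name changes in both parts, and here set against B3LYP-D3(BJ)/def2-SVP, ωB97M-V/def2-TZVP//B3LYP-D3(BJ)/def2-SVP moves the barrier, counted from the minimum at the reactant end of the path, by 0.9 kcal/mol, which counts as about the same, both in electronic energy in the gas phase.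

Now the barriers themselves, in the same order of levels. For the acetyl transfer, the barrier in electronic energy above the minimum at the reactant end of the path in the gas phase, always with the saddle point and the minima on both sides as optimised at B3LYP-D3(BJ)/def2-SVP, comes to 56.3 kcal/mol at B3LYP-D3(BJ)/def2-SVP, 58.2 kcal/mol at B3LYP/def2-SVP and 55.4 kcal/mol at ωB97M-V/def2-TZVP.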